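Bonds to make and break, by label, in `C/[N:3]=[C:6](\c1ccoc1)[N:9]=[N+:2]=[N-:4]>>C[n:3]1[c:6](-c2ccoc2)[n:9][n:2][n:4]1`: N3-N4 has to be made, and no link between two atoms has to be broken outright.

As drawn, from left to right, this step is an azide-tetrazole ring closure.

Left side: an open chain with a double bond from N3 to C6, and an azide group hanging from C6, its three nitrogens in a row as N9, N2 and N4. N2 carries the formal positive charge and N4 the formal negative one. N3 is the imine nitrogen and N4 is the terminal azide nitrogen, and these two are the ends that meet.

Right side: a neutral tetrazole, a five-membered ring of four nitrogens and one carbon, in the order N3, C6, N9, N2, N4. N3-N4 is the bond that closes it. N3-C6 drops to a single bond. C6-N9 gains double-bond character, and N9-N2 drops to a single bond.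

Substituents, as drawn: a methyl group sits on N3, and a furan ring sits on C6, attached through the furan carbon one atom removed from the ring oxygen. N9, N2 and N4 bear no substituent on either side. On the product side the tetrazole and the furan are two rings joined by one carbon-carbon bond at C6.

By reaction energy is meant the difference between the reactant and the product, each at its lowest located minimum; only the level of the energy changes: the geometries are those of B3LYP-D3(BJ)/def2-SVP; the energies are electronic, in the gas phase.

This step's reaction energy reads -20.0 kcal/mol at M06-2X/def2-TZVP and -22.8 kcal/mol at ωB97M-V/def2-TZVP; the shift is -2.8 kcal/mol.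

Over 401 counted steps of this class, the median shift is -2.4 kcal/mol, with eight of ten between -2.9 kcal/mol and -2.2 kcal/mol; this step, one of those counted, lies inside that span.

For a further step of this class, the estimate of the reaction energy at ωB97M-V/def2-TZVP is the value at M06-2X/def2-TZVP less 2.4 kcal/mol, with a margin of 0.5 kcal/mol, as far as that span reaches from the median; that margin is on the change of level alone.

Applied to this step, the rule turns -20.0 kcal/mol into -22.4 kcal/mol (less 2.4 kcal/mol), against -22.8 kcal/mol at ωB97M-V/def2-TZVP, a gap of 0.4 kcal/mol, inside the margin.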